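What sits on and next to the reacting atoms of `O=[S@@:5]1[O:6][CH2:1][CH:9]=[CH:3][C@H:4]1c1ccccc1F>>O=[S:5]=[O:6].Fc1ccccc1/[CH:4]=[CH:3]/[CH:9]=[CH2:1]`? C4 carries one hydrogen and a fluorophenyl group, with the fluorine ortho to the ring carbon joined to C4. S5 carries a doubly bonded oxygen beside O6. C1 is a methylene group.

As drawn, from left to right, this step is a retro-hetero-Diels-Alder loss of sulfur dioxide from a sultine to a diene.

What is the molecule on the left? The sultine is a ring of six atoms: S5 is bonded to O6, O6 to C1, C1 to C9, C9 to C3, C3 to C4, and C4 back to S5. Its carbon-carbon double bond lies between C9 and C3, and C4 and S5 are both drawn as stereocentres.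

What stands on the right? There are two molecules. One is sulfur dioxide, in which S5 holds O6 and the other oxygen. The other is the diene, with the fluorophenyl group at its C4 end and a methylene end at C1, its C4-C3 double bond drawn trans.

Which bonds are gone and which are new? C4-S5 and C1-O6 break. C4-C3 rises to a double bond, and C9-C1 rises to a double bond. C3-C9 drops to a single bond. O6-S5 rises to a double bond.

By reaction energy is meant the difference between the separate, relaxed molecules of the two sides; the comparison is of electronic energies in the gas phase; the two levels differ in how the energy is computed, not in the structures: the geometries are those of B3LYP-D3(BJ)/def2-SVP.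

The reaction energy of this step is 8.1 kcal/mol at M06-2X/def2-TZVP, 6.8 kcal/mol at ωB97M-V/def2-TZVP; that is a shift of -1.3 kcal/mol.

Within the class, over 326 counted steps, the shift has a median of -2.0 kcal/mol, eight of ten from -2.5 kcal/mol to -1.1 kcal/mol; this step is among those counted and lies inside that span.

Given a further step of the class, the reaction energy at ωB97M-V/def2-TZVP is estimated as the one at M06-2X/def2-TZVP less 2.0 kcal/mol, usually to within 0.9 kcal/mol, that span's farthest reach from its median; that margin is on the change of level alone.

Worked on this step, 8.1 kcal/mol less 2.0 kcal/mol makes 6.1 kcal/mol, where ωB97M-V/def2-TZVP gives 6.8 kcal/mol; the two values lie 0.7 kcal/mol apart, inside the margin.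

How often such an estimate holds was counted on some computed cases of the class; for further cases it may hold less often.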